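Right, let us take this slowly. On the board we have `C[Si:4](C)(C)[C@H:1]1[CH:6]=[CH:5][C:9]([N+](=O)[O-])=[CH:3]1`, and we read it outward from the silicon. The ring has five atoms, all carbon. C1 is the saturated ring carbon: it bears one hydrogen and the trimethylsilyl group, attached through Si4. Its ring neighbours are C6 on one side and C3 on the other. C6 is double-bonded to C5, C5 is joined to C9, C9 bears the nitro group, and C9 is double-bonded to C3. So C3 stands between C1 and the carbon that bears the nitro group.

Now the other end of the arrow, `C[Si:4](C)(C)[C@@H:6]1[CH:1]=[CH:3][C:9]([N+](=O)[O-])=[CH:5]1`. Here the silicon sits on C6, and C6 has become the saturated ring carbon, with its hydrogen still in place. The two plain drawings differ only in the handedness marked at the ring carbon that bears silicon. Si4-C6 forms and Si4-C1 breaks, so the trimethylsilyl group passes from one ring carbon to its neighbour. In the ring, C1-C3 rises to a double bond and C5-C9 rises to a double bond. C6-C5 drops to a single bond and C9-C3 drops to a single bond.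

That leaves us two things to ask. Where along the path does the transition state lie? And do Si4-C1 and Si4-C6 change together, or one after the other?

We need our conventions on the board. Throughout, energies are given in electronic energy at B3LYP-D3(BJ)/def2-SVP in the gas phase, unless something else is named, and a barrier is counted from the minimum at the reactant end of the path. For the bonds, the charges are IAO charges and the bond orders are of Wiberg's kind, in the IAO basis.

We begin near the reactant end, with our eyes on the silicon and its two ring carbons, C1 and C6. At 2% of the stretch of the path in which the bonds change the electronic energy at B3LYP-D3(BJ)/def2-SVP in the gas phase is 4.3 kcal/mol above the minimum at the reactant end of the path, with Si4-C6 at 2.65 Å (bond order 0.06), Si4-C1 at 2.00 Å (0.66).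

Now we move on to the saddle point itself. Where on the path do we find it? The transition state lies at 50% of the stretch of the path in which the bonds change. Judged by how far the bond changes have come, the transition state is central.

How high is this pass? The climb to it comes out as a barrier in electronic energy above the minimum at the reactant end of the path at B3LYP-D3(BJ)/def2-SVP in the gas phase that comes to 13.7 kcal/mol. Beside it we write a barrier in electronic energy above the minimum at the reactant end of the path at ωB97M-V/def2-TZVP//B3LYP-D3(BJ)/def2-SVP in the gas phase that comes to 12.2 kcal/mol.

How do the two silicon-carbon bonds stand against each other at this point? At the transition state, Si4-C1 and Si4-C6 are about equally far along.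

We step onward toward the product end and look at the same silicon and the same two carbons. At 74% of the stretch of the path in which the bonds change the electronic energy at B3LYP-D3(BJ)/def2-SVP in the gas phase is 9.3 kcal/mol above the minimum at the reactant end of the path, with Si4-C6 at 2.06 Å (bond order 0.58), Si4-C1 at 2.45 Å (0.14).

Last, the sequence over the whole stretch. Along the path the bonds change in one stage. For each silicon-carbon bond we can mark the midpoint of its change: Si4-C1 reaches half of its change at 48% of the stretch of the path in which the bonds change, and Si4-C6 reaches half of its change at 51% of that stretch. Back to our second question: along the path Si4-C1 and Si4-C6 change together.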